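`CC(=O)OCC[CH2:7][C:3](=O)[CH:8]=[N+:2]=[N-:4]`

Next to the ketone carbon C3 sit a methylene carbon, C7, and a diazo carbon, C8, as drawn in `CC(=O)OCC[CH2:7][C:3](=O)[CH:8]=[N+:2]=[N-:4]>>CC(=O)OCC[CH2:7][CH:8]=[C:3]=O.[N:2]#[N:4]`. The step drawn here, read from left to right, is a Wolff rearrangement. The starting material, `CC(=O)OCC[CH2:7][C:3](=O)[CH:8]=[N+:2]=[N-:4]`, is an open-chain diazo ketone with no ring. C3 carries the ketone oxygen and is bonded to C7 on one side and to C8 on the other. C8 bears one hydrogen and the diazo group, with N2 attached to C8 and N4 at the end of the group. As drawn, N2 has a formal plus charge and N4 a formal minus charge. C7 belongs to a chain of three methylene groups. The chain ends at an oxygen that carries an acetyl group, which makes that end of the molecule an acetate ester. None of the ester's bonds stands among those that change.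

Two bonds break in this step: C7-C3 and C8-N2. One bond forms: C7-C8. The chain is therefore attached to C8 in the product, and C3 has lost its bond to the chain. C3-C8 rises to a double bond. The new organic molecule, `CC(=O)OCC[CH2:7][CH:8]=[C:3]=O`, is a ketene: C8 now bears C7, a hydrogen and a double bond to C3, while C3 bears double bonds to C8 and to the oxygen. The second product is `[N:2]#[N:4]`, a molecule of nitrogen. In it N2-N4 is a triple bond; the diazo group has that bond drawn double.

Geometries from B3LYP-D3(BJ)/def2-SVP; on them electronic energies in the gas phase, barriers from the reactant at its lowest located minimum. This step's barrier reads 43.1 kcal/mol at B3LYP-D3(BJ)/def2-SVP and 37.5 kcal/mol at B3LYP-D3(BJ)/def2-TZVP, a move by -5.6 kcal/mol. The class's own record, 101 steps computed alike: a median move of -5.7 kcal/mol, eight of ten from -6.2 kcal/mol to -4.9 kcal/mol: this step lies inside that span. Add the class's median to a barrier at B3LYP-D3(BJ)/def2-SVP: in eight of ten or more of these steps the sum lay within 0.8 kcal/mol of the barrier at B3LYP-D3(BJ)/def2-TZVP; on a next step of the class allow for as much. On this step itself 43.1 kcal/mol with the median added gives 37.4 kcal/mol, 0.1 kcal/mol from the 37.5 kcal/mol at B3LYP-D3(BJ)/def2-TZVP: within that allowance; with nothing added the two barriers lie 5.6 kcal/mol apart; this step is itself among the 101 steps counted.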